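What sits on the reacting atoms? In `C=C/[CH:2]=[N+:8](/C)[O-:5]` the carbon C2 carries a vinyl group and is double-bonded to N8, and N8 bears a methyl group and O5. In `CC(=O)[C:9](C)=[CH2:3]` the carbon C9 carries a methyl group and an acetyl group, and C3 is a plain methylene end. The drawn product is `C=C[C@H:2]1[N:8](C)[O:5][CH2:3][C@:9]1(C)C(C)=O`. As drawn, from left to right, this step is a 1,3-dipolar cycloaddition of a nitrone to an alkene.

What must change? Two bonds form, C2-C9 and O5-C3, and they close a five-membered ring. In the same step C2-N8 drops to a single bond and C9-C3 drops to a single bond. The transition state in question is endo, with acetyl as the reference group, and s-cis.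

What could one foresee from these structures alone? The forecaster reasoned that the vinyl group on C2 would have a mixed effect on the orbitals of the nitrone. It reasoned that the ketone would activate the alkene, while the methyl group on C9 would deactivate it. The forecaster judged the cycloaddition ordinary and concerted. The quaternary centre at C9 and the endo arrangement were expected to add a little to the barrier. For the end of the path, the forecaster reasoned that two pi bonds would become two sigma bonds. It expected the weak nitrogen-oxygen bond, the lost conjugation and the adjacent quaternary and tertiary carbons to cost some stabilization. The forecaster concluded that the reaction should still be clearly downhill.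

Before any figure is trusted, its terms need fixing: here the level is ωB97M-V/def2-TZVP//B3LYP-D3(BJ)/def2-SVP in the gas phase, energies are told in electronic energy and a barrier is measured from the separated molecules, save where something else is named. How high, then, is the climb? The saddle point has a barrier that comes to 11.1 kcal/mol above the separated molecules, in electronic energy at ωB97M-V/def2-TZVP//B3LYP-D3(BJ)/def2-SVP in the gas phase. As to the climb, the blind forecast of 19.0 kcal/mol for the barrier in electronic energy above the separated molecules at ωB97M-V/def2-TZVP//B3LYP-D3(BJ)/def2-SVP in the gas phase proved 7.9 kcal/mol too high.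

How much of that figure depends on the method? Keeping the structures of the saddle point and of the minima on both sides as B3LYP-D3(BJ)/def2-SVP gave them, the barrier in electronic energy above the separated molecules in the gas phase is 5.9 kcal/mol at B3LYP-D3(BJ)/def2-SVP, 12.5 kcal/mol at B3LYP-D3(BJ)/def2-TZVP, 8.8 kcal/mol at M06-2X/6-311+G(d,p), 4.0 kcal/mol at PBE0-D3(BJ)/def2-SVP and 11.1 kcal/mol at ωB97M-V/def2-TZVP. Going from B3LYP-D3(BJ)/def2-SVP to B3LYP-D3(BJ)/def2-TZVP//B3LYP-D3(BJ)/def2-SVP, in electronic energy in the gas phase, raises the barrier, counted from the separated molecules, by 6.6 kcal/mol. With the same structures, going from B3LYP-D3(BJ)/def2-SVP to M06-2X/6-311+G(d,p)//B3LYP-D3(BJ)/def2-SVP, in electronic energy in the gas phase, raises the barrier, counted from the separated molecules, by 2.9 kcal/mol. Then, going from B3LYP-D3(BJ)/def2-SVP to PBE0-D3(BJ)/def2-SVP//B3LYP-D3(BJ)/def2-SVP, in electronic energy in the gas phase, lowers the barrier, counted from the separated molecules, by 1.9 kcal/mol.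

Where does the step lead? The path shows a -7.1 kcal/mol reaction energy between the minima at the two ends of the path, in electronic energy at B3LYP-D3(BJ)/def2-SVP in the gas phase. It also shows a -17.3 kcal/mol reaction energy between the minima at the two ends of the path, in electronic energy at ωB97M-V/def2-TZVP//B3LYP-D3(BJ)/def2-SVP in the gas phase. The calculation adds a -24.3 kcal/mol reaction energy between the separate, relaxed molecules of the two sides, in electronic energy at ωB97M-V/def2-TZVP//B3LYP-D3(BJ)/def2-SVP in the gas phase. The blind forecast of -24.0 kcal/mol for the reaction energy in electronic energy between the separate, relaxed molecules of the two sides at ωB97M-V/def2-TZVP//B3LYP-D3(BJ)/def2-SVP in the gas phase proved 0.3 kcal/mol too high, which counts as a hit.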